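The bonds I have to make in `CC[C:4](C(=O)OC)=[N+:1]=[N-:9].CC(=O)[C:5]#[CH:8]>>CC[C@@:4]1(C(=O)OC)[N:1]=[N:9][CH:8]=[C:5]1C(C)=O` are C4-C5 and N9-C8. I see none that breaks outright. C4-N1 is double as drawn on the left and drops to a single bond in the product. C5-C8 is a triple bond on the left and a double bond on the right.

I read the rest off the structures. C4 carries the ethyl group and the ester group. C5 carries the acetyl group, and C8 carries a hydrogen. N9 is the terminal nitrogen of the diazo unit, and it ends up bonded to C8. The product is a five-membered ring, running C4, N1, N9, C8, C5 and back to C4. The step drawn here, read from left to right, is a 1,3-dipolar cycloaddition of a diazo compound to an alkyne.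

At the saddle point the reacting atoms form a ring of five atoms. I take that saddle point and the minima on both sides as optimised at B3LYP-D3(BJ)/def2-SVP. The other two levels, PBE0-D3(BJ)/def2-SVP and ωB97X-D/6-311+G(d,p), are single points on those geometries.

Now my questions. How high is the barrier at the geometry's own level? What does each of the other levels do to it? What does the whole step release at each level?

I fix my convention here. What follows is electronic energy at B3LYP-D3(BJ)/def2-SVP in the gas phase wherever nothing else is named, with each barrier counted from the separated molecules.

I start with the level that keeps the basis set and changes the functional. From B3LYP-D3(BJ)/def2-SVP to PBE0-D3(BJ)/def2-SVP//B3LYP-D3(BJ)/def2-SVP the barrier, counted from the separated molecules, moves by 0.7 kcal/mol, which counts as about the same; both barriers are in electronic energy in the gas phase. Now I take the level that changes both. From B3LYP-D3(BJ)/def2-SVP to ωB97X-D/6-311+G(d,p)//B3LYP-D3(BJ)/def2-SVP the barrier, counted from the separated molecules, rises by 5.5 kcal/mol; both barriers are in electronic energy in the gas phase.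

Those are the shifts. I move on to the barriers themselves, in the same sequence of levels. With the saddle point and the minima on both sides kept as optimised at B3LYP-D3(BJ)/def2-SVP, the barrier in electronic energy above the separated molecules in the gas phase comes to 8.0 kcal/mol at B3LYP-D3(BJ)/def2-SVP, 7.3 kcal/mol at PBE0-D3(BJ)/def2-SVP and 13.5 kcal/mol at ωB97X-D/6-311+G(d,p).

That leaves the two ends of the step. I write down a reaction energy in electronic energy between the separate, relaxed molecules of the two sides at B3LYP-D3(BJ)/def2-SVP in the gas phase that comes to -49.8 kcal/mol. Next comes a reaction energy in electronic energy between the separate, relaxed molecules of the two sides at PBE0-D3(BJ)/def2-SVP//B3LYP-D3(BJ)/def2-SVP in the gas phase that comes to -58.0 kcal/mol. I close my list with a reaction energy in electronic energy between the separate, relaxed molecules of the two sides at ωB97X-D/6-311+G(d,p)//B3LYP-D3(BJ)/def2-SVP in the gas phase that comes to -51.0 kcal/mol.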